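What could be seen before any number existed? Only the two drawn molecules, the list of bonds that change, and the question asked. What could not be seen was any length, any bond order, any energy. To fix the names, partner A is `C/[CH:4]=[CH:8]/C`, which bears C4 and C8, and partner B is `[O:2]=[CH:1]O`, which bears C1 and O2. The whole step is `O[CH:1]=[O:2].C/[CH:4]=[CH:8]/C>>C[C@H:4]1[C@@H:1](O)[O:2][C@@H:8]1C`. The drawn structures show this: C4-C1 forms, C8-O2 forms, and the product `C[C@@H:4]1[C@@H:8](C)[O:2][C@@H:1]1O` holds a ring of four atoms, three carbons and one oxygen. In the drawing C8-C4 drops to a single bond, and C1-O2 drops to a single bond. Each alkene carbon carries one methyl group, and C1 carries a hydroxyl group.

How did the forecaster go on from there? The forecaster reasoned that a ground-state closure of two double bonds into so small a ring is orbitally unfavourable, so the barrier should be very high. It reasoned that the ring being made would add to the cost already at the saddle point. On the geometry, the forecaster thought of C1 as the electrophilic end and of the alkene as enriched by its methyl groups, so the carbon-carbon contact should be the tighter of the two. The forecaster pictured positive charge gathering on C8 and negative charge on O2, and it reasoned that the carbon-oxygen contact would therefore stay long. With a high barrier against a small driving force, and with the double bonds expected to be only partly undone, the forecaster judged that the saddle point should be central.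

What has to be known now? The place to begin is the geometry of the saddle point, where the reacting atoms make a ring of four atoms. For the carbon-carbon contact the optimised structure has a C4-C1 distance of 1.87 Å at the transition state. On that contact, the forecast of 2.05 Å for C4-C1 was 0.18 Å too long. What of the contact to oxygen? There the same structure shows a C8-O2 distance of 2.08 Å. The forecast of 2.30 Å for C8-O2 was 0.22 Å too long. For scale, the finished ring has a C4-C1 distance of 1.56 Å at the product end of the path and a C8-O2 distance of 1.45 Å.

A distance alone does not tell how much bonding there is. That calls for bond orders, and a word on what they mean: the bond orders are of Wiberg's kind, in the IAO basis and the charges are IAO charges, at B3LYP-D3(BJ)/def2-SVP. Among the new contacts, the calculation finds C4-C1 with a bond order of 0.51 at the transition state and C8-O2 with a bond order of 0.31. The two former double bonds appear as C8-C4 with a bond order of 1.24 and C1-O2 with a bond order of 1.25. How much of the whole change is that? For the carbon-carbon contact, C4-C1 has made 54% of its change in bond order, and for the other, C8-O2 has made 33% of its change in bond order. Averaged, the two forming bonds have made 43% of their change in bond order on average. Where does that put the saddle point along the path? As to its position, the blind forecast that the transition state would be central holds: this is a central transition state. About the course of the path itself, the path runs in one stage.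

The remaining question is how high the climb is, and an energy needs its convention stated beforehand: unless something else is named, an energy here is an electronic energy at ωB97M-V/def2-TZVP on geometries from B3LYP-D3(BJ)/def2-SVP in the gas phase, and a barrier is counted from the complex of the two partners. From end to end the step comes with a reaction energy of 6.6 kcal/mol in electronic energy between the minima at the two ends of the path at ωB97M-V/def2-TZVP//B3LYP-D3(BJ)/def2-SVP in the gas phase. The climb to the saddle point comes out as a barrier of 57.7 kcal/mol in electronic energy above the complex of the two partners at ωB97M-V/def2-TZVP//B3LYP-D3(BJ)/def2-SVP in the gas phase. Set against this number, the blind forecast of 48.0 kcal/mol for the barrier in electronic energy above the complex of the two partners at ωB97M-V/def2-TZVP//B3LYP-D3(BJ)/def2-SVP in the gas phase was 9.7 kcal/mol too low.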